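`CC(C)(C)Oc1cccc(-[c:5]2[n:7][s:9][c:1](=O)[o:4]2)c1`

Notes to self, starting with what hangs on the reacting atoms. C5 carries an aryl ring, and that ring has a tert-butoxy group meta to the ring carbon bonded to C5. C1 carries an exocyclic carbonyl oxygen. N7, S9 and O4 have ring bonds alone. The whole drawing: `CC(C)(C)Oc1cccc(-[c:5]2[n:7][s:9][c:1](=O)[o:4]2)c1>>CC(C)(C)Oc1cccc([C:5]#[N+:7][S-:9])c1.O=[C:1]=[O:4]`. As drawn, from left to right, this step is a loss of carbon dioxide from a 1,3,4-oxathiazol-2-one to a nitrile sulfide.

The reactant is a neutral heterocycle, a five-membered ring made of one nitrogen, one sulfur, one oxygen and two carbons. Going round it, C5 is bonded to N7, N7 to S9, S9 to C1, C1 to O4, and O4 back to C5. O4 therefore bridges the two carbons, and the nitrogen and sulfur make up the other path between them. No atom of the ring bears a formal charge as drawn.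

Two ring bonds are lost: C5-O4 breaks and S9-C1 breaks. Cutting these two splits the ring into two fragments. One holds C1, O4 and the carbonyl oxygen. The other holds C5, N7 and S9, with the aryl ring still on C5, and nitrogen and sulfur stay bonded to each other.

In that second fragment, C5-N7 rises to a triple bond. N7 now bears a formal positive charge, and S9, now a terminal atom, bears a formal negative charge. In the first fragment, C1-O4 rises to a double bond, so C1 bears two double bonds to oxygen and the fragment is carbon dioxide.

Barriers from the reactant at its lowest located minimum, in electronic energy, in the gas phase, on geometries optimised at B3LYP-D3(BJ)/def2-SVP. This step's barrier reads 32.8 kcal/mol at B3LYP/def2-SVP and 32.7 kcal/mol at B3LYP-D3(BJ)/def2-SVP, a move by -0.1 kcal/mol. The 97 steps of its class computed alike show -0.2 kcal/mol in the median for that change, eight of ten between -0.4 kcal/mol and -0.1 kcal/mol: this step lies at the upper edge of that span. The class's median move, -0.2 kcal/mol, is small: what counts on a next step of this class computed alike is the allowance: the barrier at B3LYP/def2-SVP with the median added came within 0.2 kcal/mol of the barrier at B3LYP-D3(BJ)/def2-SVP in eight of ten or more of these steps. For this step too the sum came within the allowance: 32.6 kcal/mol, 0.1 kcal/mol from its barrier at B3LYP-D3(BJ)/def2-SVP. This step's barrier is better taken from ωB97M-V/def2-TZVP, which on the same geometries gives 40.7 kcal/mol.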